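Two bonds have to be made in `Clc1ccccc1[N:9]=[N+:5]=[N-:1].C[C:3]#[C:8]C(F)F>>C[c:3]1[n:1][n:5][n:9](-c2ccccc2Cl)[c:8]1C(F)F`: N9-C8 and N1-C3. No bond is drawn as breaking outright. The azide is a row of three nitrogens, N9, N5 and N1, and N9 carries the chlorophenyl ring. The alkyne carbons are C3, with a methyl group, and C8, with a difluoromethyl group. So N9 ends up on the carbon bearing the difluoromethyl group, and N1 on the carbon bearing the methyl group. The product `C[c:3]1[n:1][n:5][n:9](-c2ccccc2Cl)[c:8]1C(F)F` has a five-membered ring of C3, N1, N5, N9 and C8.

The step drawn here, read from left to right, is a 1,3-dipolar cycloaddition of an azide to an alkyne.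

Note to self on the structures: the saddle point and the minima on both sides were optimised at B3LYP-D3(BJ)/def2-SVP, and every other level here is a single point on those structures. The level is B3LYP-D3(BJ)/def2-SVP in the gas phase, the energies are given in electronic energy and a barrier is counted from the complex of the two partners, unless something else is named. How high is the barrier on that footing? What does each other level give for this same saddle point, and how far is each value from the first one? And what does each level give for the reaction energy?

Start with the geometry's own level. This saddle point has a barrier that comes to 18.3 kcal/mol in electronic energy above the complex of the two partners at B3LYP-D3(BJ)/def2-SVP in the gas phase. The whole step comes with a -64.2 kcal/mol reaction energy in electronic energy between the minima at the two ends of the path at B3LYP-D3(BJ)/def2-SVP in the gas phase.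

The first single point has a barrier that comes to 19.7 kcal/mol in electronic energy above the complex of the two partners at B3LYP/6-31G(d)//B3LYP-D3(BJ)/def2-SVP in the gas phase. For the whole step it has a -61.6 kcal/mol reaction energy in electronic energy between the minima at the two ends of the path at B3LYP/6-31G(d)//B3LYP-D3(BJ)/def2-SVP in the gas phase. Set against B3LYP-D3(BJ)/def2-SVP, B3LYP/6-31G(d)//B3LYP-D3(BJ)/def2-SVP raises the barrier, counted from the complex of the two partners, by 1.4 kcal/mol; both barriers are in electronic energy in the gas phase.

The next single point keeps that basis set and has another functional. Here the calculation has a barrier that comes to 21.2 kcal/mol in electronic energy above the complex of the two partners at M06-2X/6-31G(d)//B3LYP-D3(BJ)/def2-SVP in the gas phase. The step comes with a -69.9 kcal/mol reaction energy in electronic energy between the minima at the two ends of the path at M06-2X/6-31G(d)//B3LYP-D3(BJ)/def2-SVP in the gas phase. Set against B3LYP-D3(BJ)/def2-SVP, M06-2X/6-31G(d)//B3LYP-D3(BJ)/def2-SVP raises the barrier, counted from the complex of the two partners, by 2.9 kcal/mol; both barriers are in electronic energy in the gas phase.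

The last three single points share one basis set and differ in functional. The first of them has a barrier that comes to 19.1 kcal/mol in electronic energy above the complex of the two partners at PBE0-D3(BJ)/def2-TZVP//B3LYP-D3(BJ)/def2-SVP in the gas phase, and the step comes with a -68.6 kcal/mol reaction energy in electronic energy between the minima at the two ends of the path at PBE0-D3(BJ)/def2-TZVP//B3LYP-D3(BJ)/def2-SVP in the gas phase. Set against B3LYP-D3(BJ)/def2-SVP, PBE0-D3(BJ)/def2-TZVP//B3LYP-D3(BJ)/def2-SVP moves the barrier, counted from the complex of the two partners, by 0.8 kcal/mol: the two values count as about the same; both barriers are in electronic energy in the gas phase.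

Then there is a barrier that comes to 22.0 kcal/mol in electronic energy above the complex of the two partners at ωB97M-V/def2-TZVP//B3LYP-D3(BJ)/def2-SVP in the gas phase, and for the step a -67.6 kcal/mol reaction energy in electronic energy between the minima at the two ends of the path at ωB97M-V/def2-TZVP//B3LYP-D3(BJ)/def2-SVP in the gas phase. Set against B3LYP-D3(BJ)/def2-SVP, ωB97M-V/def2-TZVP//B3LYP-D3(BJ)/def2-SVP raises the barrier, counted from the complex of the two partners, by 3.7 kcal/mol; both barriers are in electronic energy in the gas phase.

The final entry in my notes is a barrier that comes to 23.9 kcal/mol in electronic energy above the complex of the two partners at ωB97X-D/def2-TZVP//B3LYP-D3(BJ)/def2-SVP in the gas phase, and for the step a -66.1 kcal/mol reaction energy in electronic energy between the minima at the two ends of the path at ωB97X-D/def2-TZVP//B3LYP-D3(BJ)/def2-SVP in the gas phase. Set against B3LYP-D3(BJ)/def2-SVP, ωB97X-D/def2-TZVP//B3LYP-D3(BJ)/def2-SVP raises the barrier, counted from the complex of the two partners, by 5.6 kcal/mol; both barriers are in electronic energy in the gas phase.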